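How high is the barrier of the step `c1ccc([C:6]#[N+:1][S-:9])cc1.Fc1c(F)c(F)c([C:4]#[CH:7])c(F)c1F>>Fc1c(F)c(F)c(-[c:4]2[s:9][n:1][c:6](-c3ccccc3)[cH:7]2)c(F)c1F`, and which number deserves that name?

C6 carries a phenyl group and is drawn triple-bonded to N1, which bears the positive charge. S9 sits on N1 and bears the negative charge. In the other partner, C4 carries the pentafluorophenyl ring and is drawn triple-bonded to C7, which carries a hydrogen. The new bonds C6-C7 and S9-C4 must form. The product holds a five-membered ring with the phenyl group and the pentafluorophenyl ring as its substituents. The step drawn here, read from left to right, is a 1,3-dipolar cycloaddition of a nitrile sulfide to an alkyne.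

The forecaster reasoned that the dipole was a high-energy species with a small orbital gap to an electron-poor alkyne. It reasoned that the fluorinated ring would lower the empty orbital of the alkyne. The triple bond should also be polarized to make C7 the electron-poor site, which the forecaster mistakenly took to suit the electrophilic C6, though an electron-poor carbon suits the nucleophilic sulfur. The forecaster assumed that lost conjugation and a stiff alkyne would cost something. It concluded that the electronic effects should still ease the climb. For the overall step, the forecaster mistakenly reasoned that a fragile nitrogen-sulfur linkage would be consumed, though that bond is kept in the new ring. It expected energy to be released in turning a weakly bound dipole and a triple bond into two new sigma bonds and an aromatic ring.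

For the numbers, unless something else is named, barriers are counted from the separated molecules and given in electronic energy, in the gas phase, at ωB97M-V/def2-TZVP//B3LYP-D3(BJ)/def2-SVP. The calculation yields a 10.5 kcal/mol barrier in electronic energy above the separated molecules at ωB97M-V/def2-TZVP//B3LYP-D3(BJ)/def2-SVP in the gas phase. The blind forecast of 13.0 kcal/mol for the barrier in electronic energy above the separated molecules at ωB97M-V/def2-TZVP//B3LYP-D3(BJ)/def2-SVP in the gas phase turned out 2.5 kcal/mol too high.

The first correction brings a 10.7 kcal/mol barrier in electronic energy with zero-point energy above the separated molecules at ωB97M-V/def2-TZVP//B3LYP-D3(BJ)/def2-SVP in the gas phase. Next comes a 10.8 kcal/mol barrier in enthalpy above the separated molecules at ωB97M-V/def2-TZVP//B3LYP-D3(BJ)/def2-SVP in the gas phase. The step to free energy brings a 21.3 kcal/mol barrier in free energy (harmonic, 1 atm) above the separated molecules at ωB97M-V/def2-TZVP//B3LYP-D3(BJ)/def2-SVP in the gas phase. With the treatment of the low modes changed, the step shows a 23.6 kcal/mol barrier in free energy (low modes after Grimme, 1 atm) above the separated molecules at ωB97M-V/def2-TZVP//B3LYP-D3(BJ)/def2-SVP in the gas phase. The standard state of a free energy for dissolved molecules is the reference concentration at which each species is taken to stand. The harmonic treatment then has a 19.4 kcal/mol barrier in free energy (harmonic, 1 M) above the separated molecules at ωB97M-V/def2-TZVP//B3LYP-D3(BJ)/def2-SVP in the gas phase. The treatment after Grimme then has a 21.7 kcal/mol barrier in free energy (low modes after Grimme, 1 M) above the separated molecules at ωB97M-V/def2-TZVP//B3LYP-D3(BJ)/def2-SVP in the gas phase.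

Every barrier so far starts from the separated molecules. The complex of the two partners is a second starting point. From that zero the calculation arrives at an 18.4 kcal/mol barrier in electronic energy above the complex of the two partners at ωB97M-V/def2-TZVP//B3LYP-D3(BJ)/def2-SVP in the gas phase. The matching free-energy figure is an 18.4 kcal/mol barrier in free energy (low modes after Grimme, 1 M) above the complex of the two partners at ωB97M-V/def2-TZVP//B3LYP-D3(BJ)/def2-SVP in the gas phase.

The step ends in the product. The step has a reaction energy that comes to -86.1 kcal/mol in electronic energy between the separate, relaxed molecules of the two sides at ωB97M-V/def2-TZVP//B3LYP-D3(BJ)/def2-SVP in the gas phase. The blind forecast of -78.0 kcal/mol for the reaction energy in electronic energy between the separate, relaxed molecules of the two sides at ωB97M-V/def2-TZVP//B3LYP-D3(BJ)/def2-SVP in the gas phase turned out 8.1 kcal/mol too high. The path has a reaction energy that comes to -78.2 kcal/mol in electronic energy between the minima at the two ends of the path at ωB97M-V/def2-TZVP//B3LYP-D3(BJ)/def2-SVP in the gas phase. The path has a reaction energy that comes to -70.5 kcal/mol in electronic energy between the minima at the two ends of the path at B3LYP-D3(BJ)/def2-SVP in the gas phase.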